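What could the forecaster see, and what not? It had the drawn structures, the list of bonds that change, and the question. It had no energy, no length, no bond order. I put myself in the same seat and look at the structures.

The reactant is `[H]/N=[CH:7]\[C:6](=N\[H])[CH:9](C)[CH:3]=O`. I read the chain off it. C7 is an imine carbon, joined to C6. C6 bears the second imine nitrogen and is joined to C9. C9 carries a methyl group and is joined to C3, the aldehyde carbon. The products are `C[CH:9]=[C:6]=N` and `[H]/N=[CH:7]\[CH:3]=O`. I go through the changes one at a time. C6-C7 breaks. C9-C3 breaks. C3-C7 forms. In the drawing C9-C6 rises to a double bond. The four reacting atoms are C7, C6, C9 and C3, and they make a ring of four atoms at the transition state. C7 leaves C6 and ends up on C3. What stays is the fragment of C9 and C6 with its nitrogen.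

Now the forecaster's reasoning. It reasoned that a ring of this kind would offer no special cyclic help to the electrons. The lone pairs on the nitrogen at C6 and on the oxygen at C3 were thought to ease the cost only in part. The forecaster argued that cutting two carbon-carbon single bonds for one new one and a cumulated double bond should be costly. It expected the products to bring no special stabilisation beyond the conjugation in the smaller fragment. The barrier should therefore lie above the usual pericyclic range.

On the geometry, the forecaster thought that the imine on C6 and the methyl on C9 would push C9-C6 toward double-bond character. The cleavage of C6-C7 was expected to be the more advanced one, with a long stretch. The cleavage of C9-C3 should trail it slightly, with a somewhat shorter stretch. The forecaster judged that breaking and making would be about equally far along, so the transition state should be central.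

That is the forecast. I turn to the calculation, and I take the geometry before anything else.

I commit to C6-C7. The starting minimum has a C6-C7 distance of 1.50 Å at the reactant end of the path. The optimised saddle point has a C6-C7 distance of 2.22 Å at the transition state. For this bond, the forecast of 2.15 Å for C6-C7 came out 0.07 Å too short, which counts as a hit.

On to the other breaking bond. The computed geometries show a C9-C3 distance of 1.53 Å at the reactant end of the path and a C9-C3 distance of 1.63 Å at the transition state. The forecast of 2.05 Å for C9-C3 came out 0.42 Å too long. Setting the two cleavages side by side, C6-C7 at the transition state, 2.22 Å, is longer than C9-C3, 1.63 Å.

The new bond remains. I find a C3-C7 distance of 1.80 Å at the transition state and a C3-C7 distance of 1.50 Å at the product end of the path.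

How far have the bonds come in electronic terms? A convention is needed: the charges are IAO charges and the bond orders are of Wiberg's kind, in the IAO basis, at B3LYP-D3(BJ)/def2-SVP. With it, C6-C7 has covered 78% of the way to its product bond order at the transition state, and C9-C3 has covered 18% of the way to its product bond order. For the forming bond, C3-C7 has covered 61% of the way to its product bond order. The link between the two fragment carbons shows a C9-C6 bond order of 1.10. As for the sequence, along the path C9-C3 lags behind C6-C7, and along the path C3-C7 changes before C9-C3. The calculation also gives a synchronicity of 0.68 at the transition state, and the path has a single stage. Over the whole set, the three forming and breaking bonds have made 52% of their change in bond order on average at the transition state. On the place of the saddle point, the blind forecast that the transition state would be central holds: this is a central transition state.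

Only the energies are left. I fix the convention before I read one: unless something else is named, an energy here is an electronic energy at ωB97M-V/def2-TZVP on geometries from B3LYP-D3(BJ)/def2-SVP in the gas phase, and a barrier is counted from the minimum at the reactant end of the path. From end to end I get a 27.1 kcal/mol reaction energy in electronic energy between the minima at the two ends of the path at ωB97M-V/def2-TZVP//B3LYP-D3(BJ)/def2-SVP in the gas phase. The climb comes out as a barrier of 86.5 kcal/mol in electronic energy above the minimum at the reactant end of the path at ωB97M-V/def2-TZVP//B3LYP-D3(BJ)/def2-SVP in the gas phase. Against that number, the blind forecast of 55.0 kcal/mol for the barrier in electronic energy above the minimum at the reactant end of the path at ωB97M-V/def2-TZVP//B3LYP-D3(BJ)/def2-SVP in the gas phase came out 31.5 kcal/mol too low.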